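A: Here is the step as drawn: `c1(Nc2cc(C(F)(F)F)ccc2F)nc2c(n[c:4]1[O-:3])non2.[Br:9][CH2:7]c1ccc(cc1)F>>c1c(cc(Nc2[c:4]([O:3][CH2:7]c3ccc(cc3)F)nc3c(non3)n2)c(c1)F)C(F)(F)F.[Br-:9]`. In the substrate, O3 carries the formal negative charge and sits on C4. C4 is a ring carbon between a ring nitrogen and the carbon that bears the amino nitrogen of the aryl group. In the fluorobenzyl bromide, C7 is a methylene carbon joined to Br9 and to the fluorophenyl ring.

B: Which bonds have to change?

A: O3-C7 forms and C7-Br9 breaks.

A: What happens here is a displacement of halide from an alkyl halide by an aryloxide.

B: What would one expect from these structures?

A: The forecaster reasoned that O3 would be a poor nucleophile because its charge would spread into the ring nitrogens and the fused oxadiazole ring. The forecaster thought the neighbouring amino hydrogen could also hold O3. The forecaster expected charge to be drawn back onto O3 for attack, which should cost energy. The forecaster expected that cost to give a higher barrier than a localized oxygen anion would face.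

B: And the geometry at the transition state?

A: The forecaster expected a weak nucleophile to give a transition state fairly central to somewhat late. The forecaster guessed that C7-Br9 would be stretched well beyond its normal length and that O3-C7 would be long.

B: What does the calculation rest on?

A: Coordinates and energies were computed with OrbMol v2 (a neural network potential). Energies are gas-phase electronic energy, measured from the two partners' complex, if nothing else is said.

B: Then the two bonds. How long are they?

A: Take C7-Br9 at 1.98 Å at the start of the path. Next comes 1.92 Å for O3-C7 and 2.59 Å for C7-Br9 in the transition state. Beside these stands O3-C7 at 1.46 Å at the product end of the path. For the oxygen side: the blind forecast of 2.00 Å for O3-C7 at the saddle point is 0.08 Å longer than the calculated value. The forecast of 2.40 Å for C7-Br9 is 0.19 Å shorter than the calculated value.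

B: How far has each bond changed at that saddle point?

A: Here charges and Wiberg bond orders are from GFN2-xTB. The optimised structure carries a bond order of 0.38 for O3-C7 in the transition state and a bond order of 0.39 for C7-Br9.

B: Which partner gives electrons?

A: The substrate has given up charge at the saddle point, and the fluorobenzyl bromide has taken up charge at the saddle point.

B: How high is the climb?

A: The calculation puts the step at a barrier of 17.8 kcal/mol. The blind guess of 18.0 kcal/mol for the barrier lies 0.2 kcal/mol over the calculated value. The path started from one starting conformer. The potential approximates ωB97M-V with def2-TZVPD.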